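`CN1[CH2:1][CH:2]=[CH:5][CH2:3]1>>Cn1[cH:1][cH:2][cH:5][cH:3]1.[H][H]`

`CN1[CH2:1][CH:2]=[C:5](O[Si](C)(C)C)[CH2:3]1>>Cn1[cH:1][cH:2][c:5](O[Si](C)(C)C)[cH:3]1.[H][H]`

The pair shown is made of two reactions of a single class: from left to right as drawn, a loss of dihydrogen from a five-membered ring (a 1,4-elimination across the ring) each time.

The single change between the two structures is on C5: the hydrogen member has a hydrogen there, and the trimethylsiloxy member has a trimethylsiloxy group, joined to C5 through its oxygen. The left-hand side of each reaction is one molecule, a five-membered ring of one nitrogen and four carbons with a methyl group on the nitrogen. C1 and C3 are the two methylene carbons bonded to that nitrogen, and C2 and C5 are the two carbons joined by the ring double bond. The right-hand side of each reaction is two molecules: the ring, now with alternating bonds as drawn, and dihydrogen. The new bond is H1-H3, between two hydrogens. Gone are H1-C1 and C3-H3. In the ring, C1-C2 and C5-C3 rise to double bonds, and C2-C5 drops to a single bond. The changed group stands on C5 on both sides. C5 is itself an atom whose ring bonds change, and it is next to C3, the carbon that carries H3 on the left-hand side. C1, the carbon that carries H1, lies two bonds from C5 by way of C2.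

A difference of 1.0 kcal/mol or less is too close to call; above that, the lower reaction energy is the more negative or less positive one; either member's reaction energy is a difference between the separate, relaxed molecules of the two sides: right-hand side less left-hand side; neither kind of energy has structures of its own: structures and harmonic frequencies are those of B3LYP-D3(BJ)/def2-SVP; the four reaction energies are computed at B3LYP-D3(BJ)/def2-SVP for the gas phase; in the zero-point-corrected energy each molecule's electronic energy is raised by the zero-point energy of its harmonic vibrations.

In electronic energy the reaction energy of the hydrogen member is 3.6 kcal/mol and that of the trimethylsiloxy member 9.3 kcal/mol, so that the hydrogen member lies 5.7 kcal/mol lower.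

The reaction energies in the zero-point-corrected energy are -4.0 kcal/mol (the hydrogen member) and 1.5 kcal/mol (the trimethylsiloxy member): a difference of 5.5 kcal/mol, and the hydrogen member lies lower.

The difference, the trimethylsiloxy member's reaction energy less the hydrogen member's, is what a formal exchange would cost or give: the trimethylsiloxy member's reaction forwards together with the hydrogen member's backwards.

On going from electronic energy to the zero-point-corrected energy the reaction energy of the hydrogen member shifts by -7.6 kcal/mol, the one of the trimethylsiloxy member by -7.8 kcal/mol; the difference reads +5.7 kcal/mol in electronic energy and +5.5 kcal/mol in the zero-point-corrected energy and so changes by 0.2 kcal/mol.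

For this class the count runs over 213 pairs, which draw on 178 reactions: this change of the kind of energy shifts a reaction energy by 7.7 kcal/mol and the difference within a pair by 0.1 kcal/mol, median sizes; in eight pairs out of ten the difference changes by at most 0.1 kcal/mol; a lower member is named in electronic energy in 88 pairs; in the zero-point-corrected energy that member stays lower in 80, gives way in none, and the call is too close in 8; this pair was itself counted.

For one more pair from the class, carry the difference in electronic energy over unchanged; eight times out of ten the difference in the zero-point-corrected energy lies within 0.1 kcal/mol of that; the ranking is kept in 80 of 88 ranked pairs; one reaction energy alone shifts by 7.7 kcal/mol in the median, at least double the 0.1 kcal/mol of a difference; what is measured is the change of the kind of energy, not the error of the harmonic treatment.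

For this pair the rule is off by 0.2 kcal/mol, a miss outside the 0.1 kcal/mol that covers eight pairs in ten; and the hydrogen member keeps the lower reaction energy from electronic energy to the zero-point-corrected energy.

How often such an estimate holds was counted on some computed cases of the class; for further cases it may hold less often.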